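What has to be made and broken stands in the labels of `C[C:4]1(C)[C:9](=O)[O:8][C@H:6]1c1cccc([N+](=O)[O-])c1>>C[C:4](C)=[CH:6]c1cccc([N+](=O)[O-])c1.O=[C:9]=[O:8]`. C4-C9 breaks and C6-O8 breaks. C4-C6 rises to a double bond, and O8-C9 rises to a double bond. The two methyl groups stay on C4, and the nitro-bearing aryl ring stays on C6. The ring of the reactant has four atoms, and it opens in this one step.

As drawn, from left to right, this step is a loss of carbon dioxide from a beta-lactone ([2+2] cycloreversion to an alkene).

How high is the saddle point between these structures? A sceptic asks something else before that: what does the word barrier refer to? One saddle point can carry several figures, all of them correct, and a figure says nothing until its kind of energy, its starting point and its level are named. So those have to be settled in advance. The level is ωB97M-V/def2-TZVP//B3LYP-D3(BJ)/def2-SVP in the gas phase and the energies are given in electronic energy, unless something else is named; a barrier is counted from the reactant at its lowest located minimum.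

With that fixed, the height can be stated. The step faces a 45.4 kcal/mol barrier in electronic energy above the reactant at its lowest located minimum at ωB97M-V/def2-TZVP//B3LYP-D3(BJ)/def2-SVP in the gas phase.

Is the starting point beyond question? One molecule enters on the left, so no pair of partners enters the count. The path still has a minimum at its reactant end, and that minimum is a starting point of its own. The step shows a 45.4 kcal/mol barrier in electronic energy above the minimum at the reactant end of the path at ωB97M-V/def2-TZVP//B3LYP-D3(BJ)/def2-SVP in the gas phase.

What remains open is the method that evaluates the energy. The geometries stay as they are, and only the level changes. The barrier in electronic energy above the reactant at its lowest located minimum in the gas phase, always with the saddle point and the minima on both sides as optimised at B3LYP-D3(BJ)/def2-SVP, comes to 38.9 kcal/mol at B3LYP-D3(BJ)/def2-SVP, 44.4 kcal/mol at PBE0-D3(BJ)/def2-SVP, 41.9 kcal/mol at PBE0-D3(BJ)/def2-TZVP, 44.2 kcal/mol at ωB97X-D/6-311+G(d,p) and 45.4 kcal/mol at ωB97M-V/def2-TZVP.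

What does each change amount to, set against the level of the geometries themselves? Begin with the functional that appears twice in that list. Set against B3LYP-D3(BJ)/def2-SVP, PBE0-D3(BJ)/def2-SVP//B3LYP-D3(BJ)/def2-SVP raises the barrier, counted from the reactant at its lowest located minimum, by 5.4 kcal/mol, both in electronic energy in the gas phase. Does the other basis set with that functional move the figure again? Set against B3LYP-D3(BJ)/def2-SVP, PBE0-D3(BJ)/def2-TZVP//B3LYP-D3(BJ)/def2-SVP raises the barrier, counted from the reactant at its lowest located minimum, by 2.9 kcal/mol, both in electronic energy in the gas phase. And the range-separated functional with diffuse functions? Set against B3LYP-D3(BJ)/def2-SVP, ωB97X-D/6-311+G(d,p)//B3LYP-D3(BJ)/def2-SVP raises the barrier, counted from the reactant at its lowest located minimum, by 5.3 kcal/mol, both in electronic energy in the gas phase.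

One question is left: where does the step lead? It ends in the alkene `CC(C)=Cc1cccc([N+](=O)[O-])c1` and in `O=C=O`. What is the energy of the step from end to end? The geometry optimisation's own level brings a reaction energy of -16.1 kcal/mol in electronic energy between the minima at the two ends of the path at B3LYP-D3(BJ)/def2-SVP in the gas phase. Beside it stands a reaction energy of -12.8 kcal/mol in electronic energy between the minima at the two ends of the path at ωB97M-V/def2-TZVP//B3LYP-D3(BJ)/def2-SVP in the gas phase.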